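Let us put on the board what the forecaster could see, and what stayed hidden. It could see the reactant `N[C:3]([O:9][CH2:8]O)=[CH2:1]` and the product `N[C:3](=[O:9])[CH2:1][CH2:8]O`, the list of bonds that change, and what was asked. It saw no number at all.

We read the drawings ourselves. In the reactant C3 carries an amino group, is doubly bonded to C1 and singly bonded to O9, and O9 is bonded to C8, a methylene carbon that bears a hydroxyl group. In the product C8 is bonded to C1, and C3 is a carbonyl carbon. So O9-C8 breaks and C1-C8 forms. C3-C1 drops to a single bond, and C3-O9 rises to a double bond. The four reacting atoms C1, C3, O9 and C8 make a ring of four at the transition state.

Now the reasoning of the forecaster. The forecaster pictured C8 bridging O9 and C1 in that four-membered arrangement. It reasoned that such an arrangement would be costly for a shift of this kind, so the barrier should be high even for a step that it expected to release energy. The forecaster argued that charge separation could soften this cost, with the migrating carbon expected to take on cationic character next to its hydroxyl group. It thought that the rest of the molecule would take up the matching negative charge. On the distances, the forecaster reasoned that C8 would be weakly bound to both partners, so both changing bonds should be long, and it expected the forming one to be the longer of the two. On the position, the forecaster judged that the expected release of energy would pull the transition state toward the reactant, while it thought that the reorganisation needed in the ring would push the other way, so its guess was a central transition state.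

We turn to the geometry that the calculation gives. The reactant has an O9-C8 distance of 1.40 Å in the reactant as the data set optimised it, and the product has a C1-C8 distance of 1.52 Å in the product as the data set optimised it. The saddle point shows 2.14 Å for O9-C8 and 2.62 Å for C1-C8 at the transition state.

How far has each bond come there? A word on the measures: the bond orders are of Wiberg's kind, in the IAO basis and the charges are IAO charges, at B3LYP-D3(BJ)/def2-SVP on the data set's geometries. The calculation gives a bond order of 0.28 for O9-C8 at the transition state and a bond order of 0.23 for C1-C8. The two bonds inside the frame show a bond order of 1.38 for C3-C1 and a bond order of 1.30 for C3-O9. In shares of the change: O9-C8 has made 72% of its change in bond order, and C1-C8 has made 22% of its change in bond order. On the two side by side: at the transition state, C1-C8 is less advanced than O9-C8. On their mean: the two forming and breaking bonds have made 47% of their change in bond order on average at the transition state.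

What about the charges? In the reactant the calculation gives C8 with a charge of 0.14 e in the reactant as the data set optimised it, C1 with a charge of -0.45 e and O9 with a charge of -0.37 e. At the transition state it gives C8 with a charge of 0.12 e at the transition state, C1 with a charge of -0.55 e and O9 with a charge of -0.58 e.

Now we need energies, and a convention for them: energies are given in electronic energy with zero-point energy at ωB97X-D3/def2-TZVP in the gas phase, unless something else is named, and a barrier is counted from the reactant as the data set optimised it. The energies at ωB97X-D3/def2-TZVP are those of the data set of Grambow, Pattanaik and Green; the set checked that the motion of the imaginary mode fits the bonds that change and reports no path followed down from the saddle point; bond orders, charges and any energy named at B3LYP-D3(BJ)/def2-SVP are ours, on the data set's geometries. The data set lists this step in the opposite direction: the side told here as the reactant is the one that it lists as the product, and the barrier told here is counted from the data set's own energies of the saddle point and of that side.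

How high is the saddle point? The calculation gives a barrier in electronic energy with zero-point energy at ωB97X-D3/def2-TZVP in the gas phase (above the reactant as the data set optimised it) that comes to 53.8 kcal/mol. For the two sides it gives a reaction energy of -31.3 kcal/mol in electronic energy with zero-point energy at ωB97X-D3/def2-TZVP in the gas phase (between the two sides as the data set optimised them). The way back has a reverse barrier in electronic energy with zero-point energy at ωB97X-D3/def2-TZVP in the gas phase (above the product as the data set optimised it) that comes to 85.1 kcal/mol.

We go through the items one by one. On the breaking bond: the blind forecast of 1.95 Å for O9-C8 at the transition state is 0.19 Å shorter than the calculated value. On the forming bond: the forecast of 2.25 Å for C1-C8 is 0.37 Å shorter than the calculated value. On the position of the transition state: the blind forecast that the transition state would be central holds: this is a central transition state. On the barrier: the blind forecast of 33.0 kcal/mol for the barrier in electronic energy with zero-point energy at ωB97X-D3/def2-TZVP in the gas phase (above the reactant as the data set optimised it) lies 20.8 kcal/mol under the calculated value.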